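The bonds to be made in `C/[N+:5]([CH2-:7])=[CH:8]\c1ccccc1.Br[C:4]#[CH:2]>>C[N:5]1[CH2:7][CH:2]=[C:4](Br)[C@@H:8]1c1ccccc1` are C8-C4 and C7-C2, and no bond is drawn as broken.

As drawn, from left to right, this step is a 1,3-dipolar cycloaddition of an azomethine ylide to an alkyne.

The drawing also differs at C8-N5 and at C4-C2. C8-N5 is drawn double in the ylide `[CH2-:7]/[N+:5](C)=[CH:8]/c1ccccc1` and drops to a single bond in `C[N:5]1[CH2:7][CH:2]=[C:4](Br)[C@@H:8]1c1ccccc1`, while C4-C2 is drawn triple in `[CH:2]#[C:4]Br` and double in the ring. In the ylide, N5 carries a methyl group and a formal positive charge, C7 is a methylene end with a formal negative charge, and C8 bears a hydrogen and the phenyl group. In the other partner, C4 bears the bromine and C2 a hydrogen. The new bonds join C8 to C4 and C7 to C2, so N5, C7, C2, C4 and C8 close a five-membered ring, with the bromine on C4 and the phenyl group on C8. The methyl group stays on N5.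

The drawing leaves open the course between the two ends: where along the path the energy peaks, and how the two new bonds change relative to each other. A discussion of that course has to fix its terms. What follows is electronic energy at B3LYP-D3(BJ)/def2-SVP in the gas phase, with each barrier counted from the complex of the two partners, wherever nothing else is named. By bond order is meant the Wiberg bond order in the IAO basis, by charge the IAO charge.

The atoms to look at are the pairs joined in the ring, C8 with C4 and C7 with C2. The point at 1% of the stretch of the path in which the bonds change has an electronic energy at B3LYP-D3(BJ)/def2-SVP in the gas phase of 1.5 kcal/mol above the complex of the two partners, with 2.86 Å for C8-C4 (bond order 0.06), 2.78 Å for C7-C2 (0.08).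

Where does the transition state lie? The transition state lies at 18% of the stretch of the path in which the bonds change. Here the calculation finds a 2.4 kcal/mol barrier at B3LYP-D3(BJ)/def2-SVP in the gas phase, in electronic energy, above the complex of the two partners. Beside it stands a 2.9 kcal/mol barrier at ωB97M-V/def2-TZVP//B3LYP-D3(BJ)/def2-SVP in the gas phase, in electronic energy, above the complex of the two partners.

How far have C8-C4 and C7-C2 come at that point? Early or late is judged here by the bond orders: on average the two forming bonds have come 14% of their way at the transition state (early under 40%, late over 60%), which makes it early; the place on the way, in per cent of the stretch, is a second measure. Is one of the two ahead of the other there? C7-C2 and C8-C4 are about equally far along at the transition state.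

And along the whole stretch, do C8-C4 and C7-C2 change together or one after the other? Along the path C7-C2 and C8-C4 change together. For the midpoints of the two, C8-C4 reaches half of its change at 51% of the stretch of the path in which the bonds change, and C7-C2 reaches half of its change at 48% of that stretch. Along the path the bonds change in one stage.

The pairs to read at the next point stay C8 with C4 and C7 with C2. The point at 26% of the stretch of the path in which the bonds change has an electronic energy at B3LYP-D3(BJ)/def2-SVP in the gas phase of 2.0 kcal/mol above the complex of the two partners, with 2.53 Å for C8-C4 (bond order 0.19), 2.50 Å for C7-C2 (0.23).

The point at 26% of that stretch is not the path's end: its energy stands 85.2 kcal/mol above the minimum at the product end of the path. The step has a reaction energy of -83.2 kcal/mol at B3LYP-D3(BJ)/def2-SVP in the gas phase, in electronic energy, between the minima at the two ends of the path.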